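You have one bond to make and one to break, and this drawing holds both: `CC(C)O[C:9](=[CH2:6])[CH2:8][O:5][C:3]#[N:4]>>CC(C)O[C:9]([CH2:6][N:4]=[C:3]=[O:5])=[CH2:8]`. N4-C6 forms, and O5-C8 breaks. Read the left side with me. C8 carries O5, O5 carries C3, and C3 is triply bonded to N4. C9 holds the oxygen of the isopropyl group and a double bond to C6. What else changes in the drawing? C3-O5 rises to a double bond, C8-C9 rises to a double bond, C9-C6 drops to a single bond, and N4-C3, triple on the left, is drawn double on the right.

The step drawn here, read from left to right, is a [3,3]-sigmatropic rearrangement of an allylic cyanate or thiocyanate to an isocyanate or isothiocyanate.

Where do the structures come from? The saddle point and the minima on both sides were optimised at B3LYP-D3(BJ)/def2-SVP in gas phase, and at that saddle point the reacting atoms form a ring of six atoms: N4, C3, O5, C8, C9 and C6. Every other level you meet today is a single point on those same structures. So here are your open questions. How high is the barrier at each level? What reaction energy does each level give? And how large is each shift against the geometry's own level?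

One convention comes ahead of any energy: unless the sentence names something else, read every energy as electronic energy at B3LYP-D3(BJ)/def2-SVP in the gas phase and every barrier as measured from the reactant at its lowest located minimum.

Start with the level that produced the geometry, where the calculation finds a barrier that comes to 18.4 kcal/mol above the reactant at its lowest located minimum, in electronic energy at B3LYP-D3(BJ)/def2-SVP in the gas phase. Take the next level on your list and you have a barrier that comes to 18.7 kcal/mol above the reactant at its lowest located minimum, in electronic energy at B3LYP/6-31G(d)//B3LYP-D3(BJ)/def2-SVP in the gas phase. Now turn to the next name, which brings a barrier that comes to 25.4 kcal/mol above the reactant at its lowest located minimum, in electronic energy at M06-2X/def2-TZVP//B3LYP-D3(BJ)/def2-SVP in the gas phase. What comes after that? You get a barrier that comes to 22.8 kcal/mol above the reactant at its lowest located minimum, in electronic energy at ωB97M-V/def2-TZVP//B3LYP-D3(BJ)/def2-SVP in the gas phase. The last single point on the saddle point yields a barrier that comes to 21.9 kcal/mol above the reactant at its lowest located minimum, in electronic energy at ωB97X-D/6-311+G(d,p)//B3LYP-D3(BJ)/def2-SVP in the gas phase.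

Now look at the product end of the step. The geometry's own level gives a -32.7 kcal/mol reaction energy between the reactant and the product, each at its lowest located minimum, in electronic energy at B3LYP-D3(BJ)/def2-SVP in the gas phase. Beside it you can write a -29.6 kcal/mol reaction energy between the reactant and the product, each at its lowest located minimum, in electronic energy at B3LYP/6-31G(d)//B3LYP-D3(BJ)/def2-SVP in the gas phase. The next entry in your notes is a -28.1 kcal/mol reaction energy between the reactant and the product, each at its lowest located minimum, in electronic energy at M06-2X/def2-TZVP//B3LYP-D3(BJ)/def2-SVP in the gas phase. Then comes a -29.3 kcal/mol reaction energy between the reactant and the product, each at its lowest located minimum, in electronic energy at ωB97M-V/def2-TZVP//B3LYP-D3(BJ)/def2-SVP in the gas phase. Your list closes with a -31.7 kcal/mol reaction energy between the reactant and the product, each at its lowest located minimum, in electronic energy at ωB97X-D/6-311+G(d,p)//B3LYP-D3(BJ)/def2-SVP in the gas phase.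

Back to the barrier, then, and to the shifts, in the same order of levels. What does the first comparison give you? Set against B3LYP-D3(BJ)/def2-SVP, B3LYP/6-31G(d)//B3LYP-D3(BJ)/def2-SVP moves the barrier, counted from the reactant at its lowest located minimum, by 0.3 kcal/mol: the two values count as about the same; both barriers are in electronic energy in the gas phase. And the second? Set against B3LYP-D3(BJ)/def2-SVP, M06-2X/def2-TZVP//B3LYP-D3(BJ)/def2-SVP raises the barrier, counted from the reactant at its lowest located minimum, by 7.0 kcal/mol; both barriers are in electronic energy in the gas phase. What about the third? Set against B3LYP-D3(BJ)/def2-SVP, ωB97M-V/def2-TZVP//B3LYP-D3(BJ)/def2-SVP raises the barrier, counted from the reactant at its lowest located minimum, by 4.4 kcal/mol; both barriers are in electronic energy in the gas phase. One comparison remains for you to write down. Set against B3LYP-D3(BJ)/def2-SVP, ωB97X-D/6-311+G(d,p)//B3LYP-D3(BJ)/def2-SVP raises the barrier, counted from the reactant at its lowest located minimum, by 3.5 kcal/mol; both barriers are in electronic energy in the gas phase.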